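`C[CH:9](C)[N:1]1[CH2:4][CH2:3]1>>C[CH:9](C)[CH2:4][N:1]=[CH2:3]`

In the ring nitrogen that carries the isopropyl group, what becomes of the charge on the way from the aziridine to the imine?

The reactant `C[CH:9](C)[N:1]1[CH2:4][CH2:3]1` is an aziridine: a ring of one nitrogen and two methylene carbons, with an isopropyl group on the nitrogen. The product `C[CH:9](C)[CH2:4][N:1]=[CH2:3]` is an open chain, an isobutyl group on the nitrogen of a methylene imine. In the step C9-C4 forms, while C4-C3 breaks and C9-N1 breaks.

Reactant end of the path, transition state, product end: in that order, the Wiberg orders (IAO basis, at B3LYP-D3(BJ)/def2-SVP) of the bonds that change: C9-C4 0.01, 0.45, 0.98; C4-C3 0.99, 0.89, 0.01; C9-N1 0.99, 0.37, 0.01; N1-C3 0.99, 1.15, 2.00.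

C9-N1 is the bond from the methine carbon of the isopropyl group to the ring nitrogen, and C4-C3 is the bond that joins the two methylene carbons of the aziridine ring. In the calculation, at the transition state C9-N1, which breaks, has gone through 63% of its change in bond order, the most among the bonds that form or break, and C4-C3, which breaks, through 11%, the least.

The synchronicity at the transition state is 0.64: it is counted only over the bonds that form or break (C9-C4, C4-C3 and C9-N1), not over those that only change their order, and 1 would mean that all of them have gone through the same share of their change in bond order.

In the same order, the labelled atoms' IAO charges, at B3LYP-D3(BJ)/def2-SVP, in e: C4 -0.17, -0.17, -0.12; C3 -0.17, -0.12, -0.11; N1 -0.27, -0.45, -0.24; C9 0.03, 0.06, -0.07.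

N1 is the nitrogen of the aziridine, bonded in the reactant to both ring methylenes and to the isopropyl methine, and in the product to one methylene by a single bond and to the other by a double bond. For this atom the computed charges show that at the transition state N1 is more negative than at the reactant end of the path, by 0.18 e, and than at the product end, by 0.21 e.

The four labelled atoms are this nitrogen, the two ring methylene carbons and the isopropyl methine carbon, and they make up the ring of four atoms at the transition state. Over these atoms, summed without regard to sign, the charge on the labelled atoms is larger at the transition state than at either end of the path.

The nitrogen and the isopropyl methine carbon are direct neighbours in the reactant, and the bond furthest along, C9-N1, ends at N1.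

For the migration of the isopropyl group from the nitrogen to the ring methylene carbon, the calculation finds a 97.0 kcal/mol barrier in electronic energy above the minimum at the reactant end of the path at ωB97M-V/def2-TZVP//B3LYP-D3(BJ)/def2-SVP in the gas phase.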